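`Fc1ccc([C:3]#[N+:5][O-:8])cc1.C[C:9](C=O)=[CH2:4]>>C[C@@:9]1(C=O)[C:3](c2ccc(F)cc2)=[N:5][O:8][CH2:4]1`

`Fc1ccc([C:3]#[N+:5][O-:8])cc1.C[C:9](C)=[CH2:4]>>C[C:9]1(C)[C:3](c2ccc(F)cc2)=[N:5][O:8][CH2:4]1`

The two reactions drawn here belong to one class: read from left to right, each is a 1,3-dipolar cycloaddition of a nitrile oxide to an alkene.

A single group separates the two drawings: the formyl member carries a formyl group on C9 of the alkene, where the methyl member carries a methyl group. That group stands directly on a reacting atom, C9, which acquires a new bond to carbon. Everything else in the two reactant pairs is identical. The nitrile oxide is the same molecule in both: a para-fluorophenyl ring is attached to C3, C3 is triple-bonded to N5, and N5 is bonded to O8, with a formal positive charge on N5 and a formal negative charge on O8. The alkene of the formyl member is methacrolein and that of the methyl member is isobutene. In each, a terminal methylene carbon, C4, is double-bonded to C9, and C9 also bears a methyl group that is common to both members.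

Two bonds form in each reaction: C3-C9 and O8-C4. No bond breaks as drawn. C9-C4 drops to a single bond, and C3-N5 is drawn as a double bond in the product. Each product is an isoxazoline, a ring of five atoms running C3, N5, O8, C4, C9, with the para-fluorophenyl ring on C3. In the formyl member's product, C9 bears a methyl and a formyl group and is drawn with a defined configuration; in the methyl member's product, C9 bears two methyl groups.

Electronic energy and the gas phase apply to every barrier here; both levels use one set of geometries, optimised at B3LYP-D3(BJ)/def2-SVP; the zero of both barriers is the separated molecules; a gap is called only where it is larger than 1.0 kcal/mol.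

The barriers at M06-2X/def2-TZVP are 15.2 kcal/mol for the formyl member and 20.8 kcal/mol for the methyl member: the two lie 5.6 kcal/mol apart, and the formyl member has the lower barrier.

At ωB97M-V/def2-TZVP the barrier is 11.8 kcal/mol for the formyl member and 17.2 kcal/mol for the methyl member: the two lie 5.4 kcal/mol apart, and the formyl member has the lower barrier.

Set against M06-2X/def2-TZVP, ωB97M-V/def2-TZVP moves the formyl member's barrier by -3.4 kcal/mol and the methyl member's by -3.6 kcal/mol: the gap (the methyl member's barrier less the formyl member's) goes from +5.6 kcal/mol to +5.4 kcal/mol and so moves by 0.2 kcal/mol.

With 865 pairs of 961 reactions of this class counted, the same change of level moves a barrier by 3.1 kcal/mol in the median and a pair's gap by 0.2 kcal/mol, sizes without sign; eight of ten gaps move by 0.6 kcal/mol or less; counted over the 479 pairs whose gap is called at M06-2X/def2-TZVP: the same order at ωB97M-V/def2-TZVP in 462, the other order in none, too close to call in 17; this pair is among those counted.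

With a further pair of the class in view, the gap at M06-2X/def2-TZVP stands for the gap at ωB97M-V/def2-TZVP, give or take 0.6 kcal/mol in eight cases of ten; a single barrier is another matter: its median move, 3.1 kcal/mol, is at least twice the gap's, 0.2 kcal/mol; these numbers are on the change of level alone, not on how true either level is.

Worked on this pair: a move of 0.2 kcal/mol, within the allowance of 0.6 kcal/mol; the pair's order holds: the formyl member has the lower barrier at M06-2X/def2-TZVP and at ωB97M-V/def2-TZVP.

How often such an estimate holds was counted on some computed cases of the class; for further cases it may hold less often.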